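`C[Si](C)(C)[N:6]=[N+:2]=[N-:5].Fc1cccc([C:8]#[CH:4])c1`

Five atoms make up the ring in which the bonds change: N6, N2 and N5 from the azide chain, C8 and C4 from the carbon-carbon triple bond. The reaction as drawn is `C[Si](C)(C)[N:6]=[N+:2]=[N-:5].Fc1cccc([C:8]#[CH:4])c1>>C[Si](C)(C)[n:6]1[n:2][n:5][c:8](-c2cccc(F)c2)[cH:4]1`.

On the left, `C[Si](C)(C)[N:6]=[N+:2]=[N-:5]` holds a chain of three nitrogens. N6 carries the trimethylsilyl group and is joined to N2, which bears the formal positive charge; N5 stands at the open end of the chain with the formal negative charge. The other reactant, `[CH:4]#[C:8]c1cccc(F)c1`, is a terminal alkyne: C4 carries a hydrogen, and C8 carries a benzene ring with a fluorine meta to the alkyne.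

Two bonds form, N6-C4 and N5-C8. The labels say which atoms meet: N6, the nitrogen with the silicon on it, meets C4, the carbon with the hydrogen, and N5 meets C8, the carbon with the benzene ring. On the right the chain and the triple bond have closed into a ring that runs N6, N2, N5, C8, C4 and back to N6. The trimethylsilyl group stays on N6, the fluorophenyl group stays on C8, and C4 keeps its hydrogen.

The step drawn here, read from left to right, is a 1,3-dipolar cycloaddition of an azide to an alkyne.

For all that comes next, unless the sentence names something else, read every energy as electronic energy at B3LYP-D3(BJ)/def2-SVP in the gas phase and every barrier as measured from the complex of the two partners. In the same way, the bond orders are of Wiberg's kind, in the IAO basis.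

Along the path, the pairs to watch are N6 with C4 on the silylated side of the chain and N5 with C8 at its open end. 24% of the way along the stretch of the path in which the bonds change, the electronic energy at B3LYP-D3(BJ)/def2-SVP in the gas phase lies 23.9 kcal/mol above the complex of the two partners; N6-C4 measures 2.19 Å (bond order 0.23), N5-C8 measures 2.32 Å (0.19).

Where on this stretch does the transition state lie? The transition state is reached at 32% of the stretch of the path in which the bonds change.

What distances do N6-C4 and N5-C8 have at that place? 32% of the way along the stretch of the path in which the bonds change, the electronic energy at B3LYP-D3(BJ)/def2-SVP in the gas phase lies 24.7 kcal/mol above the complex of the two partners; N6-C4 measures 2.11 Å (bond order 0.33), N5-C8 measures 2.23 Å (0.28).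

How high is the climb from the complex of the two partners to the transition state? The climb comes out as a barrier of 24.7 kcal/mol above the complex of the two partners, in electronic energy at B3LYP-D3(BJ)/def2-SVP in the gas phase. Beside it stands a barrier of 27.8 kcal/mol above the complex of the two partners, in electronic energy at ωB97M-V/def2-TZVP//B3LYP-D3(BJ)/def2-SVP in the gas phase.

How far have the two forming bonds come in bond order at the transition state: is it early or late? At the transition state the two forming bonds stand, on average, at 24% of their change in bond order; under 40% counts as early and over 60% as late, so it is early; the per cent of the stretch measures something else, the place on the way.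

The path has a single stage. Further on, the atoms to look at are again N6 with C4 and N5 with C8, the two pairs whose bonds close the ring drawn on the right. 96% of the way along the stretch of the path in which the bonds change, the electronic energy at B3LYP-D3(BJ)/def2-SVP in the gas phase lies 38.8 kcal/mol below the complex of the two partners; N6-C4 measures 1.45 Å (bond order 1.19), N5-C8 measures 1.49 Å (1.17).

The point at 96% of that stretch is not the path's end: its energy stands 22.3 kcal/mol above the minimum at the product end of the path. The calculation gives a reaction energy of -61.1 kcal/mol between the minima at the two ends of the path, in electronic energy at B3LYP-D3(BJ)/def2-SVP in the gas phase.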